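Let us put the step on the board: `C/[CH:6]=[N+:2](/C)[O-:5].FC(F)(F)[C:7]1=[CH:8]CCC1>>C[C@H:6]1[N:2](C)[O:5][C@H:8]2CCC[C@@:7]12C(F)(F)F`. We start with what sits on the reacting atoms. C6 carries a methyl group and one hydrogen, N2 carries a methyl group, and O5 is the negative end, with N2 between O5 and C6. On the other molecule, C7 carries the trifluoromethyl group and C8 carries one hydrogen. That molecule holds a ring of five carbons. Two bonds form, C6-C7 and O5-C8. C6-N2 drops to a single bond, and C7-C8 drops to a single bond.

As drawn, from left to right, this step is a 1,3-dipolar cycloaddition of a nitrone to an alkene. The group on the reacting carbon of the ring sits under the dipole's middle atom, and the ring that holds the reacting double bond points away from that atom.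

Before we look at any energy, let us walk through what a forecaster made of these structures. The forecaster pictured one concerted step with no charged intermediate. The forecaster reasoned that the trifluoromethyl group would pull electron density from the double bond and help the oxygen end of the dipole engage. It thought that the methyl groups on C6 and N2 would push electron density into the dipole and slightly raise the barrier. The forecaster judged that building a quaternary carbon at C7 would cost energy. The forecaster concluded that these effects would push the barrier up. For the overall step, the forecaster reasoned that trading two pi bonds for two new single bonds would be exothermic. It also expected the lost dipolar stabilisation and the quaternary centre to trim that gain.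

So, how high is the climb? Here the level is ωB97M-V/def2-TZVP//B3LYP-D3(BJ)/def2-SVP in the gas phase, energies are told in electronic energy and a barrier is measured from the separated molecules, save where something else is named. The calculation gives a barrier of 12.7 kcal/mol at ωB97M-V/def2-TZVP//B3LYP-D3(BJ)/def2-SVP in the gas phase, in electronic energy, above the separated molecules. The blind forecast of 18.0 kcal/mol for the barrier in electronic energy above the separated molecules at ωB97M-V/def2-TZVP//B3LYP-D3(BJ)/def2-SVP in the gas phase was 5.3 kcal/mol too high.

Now the starting point. The two partners can also sit as a complex, and that minimum offers a second zero. The same saddle point then carries a barrier of 19.6 kcal/mol at ωB97M-V/def2-TZVP//B3LYP-D3(BJ)/def2-SVP in the gas phase, in electronic energy, above the complex of the two partners. The geometry's own level offers the same comparison. Counted from the complex of the two partners the barrier in electronic energy at B3LYP-D3(BJ)/def2-SVP in the gas phase is 10.0 kcal/mol higher than counted from the separated molecules. One caution: in a basis of this size each partner borrows the other's basis functions once the two are close, which lowers the complex and the transition state by a few kcal/mol against the separated molecules (basis-set superposition).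

Next we keep the structures and change the method. One set of structures, the saddle point and the minima on both sides as optimised at B3LYP-D3(BJ)/def2-SVP, gives a barrier in electronic energy above the separated molecules in the gas phase of 6.1 kcal/mol at B3LYP-D3(BJ)/def2-SVP, 7.4 kcal/mol at M06-2X/6-31G(d), 15.8 kcal/mol at ωB97X-D/def2-TZVP and 12.7 kcal/mol at ωB97M-V/def2-TZVP. Set against B3LYP-D3(BJ)/def2-SVP, M06-2X/6-31G(d)//B3LYP-D3(BJ)/def2-SVP raises the barrier, counted from the separated molecules, by 1.3 kcal/mol; both barriers are in electronic energy in the gas phase. Set against B3LYP-D3(BJ)/def2-SVP, ωB97X-D/def2-TZVP//B3LYP-D3(BJ)/def2-SVP raises the barrier, counted from the separated molecules, by 9.7 kcal/mol; both barriers are in electronic energy in the gas phase.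

Last, we surround the molecules with a continuum. Going from the gas phase to a conductor-like polarizable continuum model of toluene at B3LYP-D3(BJ)/def2-SVP, in electronic energy, raises the barrier, counted from the separated molecules, by 2.1 kcal/mol. Going from the gas phase to the SMD (solvation model based on density) continuum model of toluene at B3LYP-D3(BJ)/def2-SVP, in electronic energy, raises the barrier, counted from the separated molecules, by 2.9 kcal/mol. Going from the gas phase to a conductor-like polarizable continuum model of acetonitrile at B3LYP-D3(BJ)/def2-SVP, in electronic energy, raises the barrier, counted from the separated molecules, by 4.0 kcal/mol. Going from the gas phase to the SMD (solvation model based on density) continuum model of acetonitrile at B3LYP-D3(BJ)/def2-SVP, in electronic energy, raises the barrier, counted from the separated molecules, by 3.7 kcal/mol.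

Where does the step lead? The path ends with a -27.4 kcal/mol reaction energy at ωB97M-V/def2-TZVP//B3LYP-D3(BJ)/def2-SVP in the gas phase, in electronic energy, between the minima at the two ends of the path. The geometry's own level has a -21.2 kcal/mol reaction energy at B3LYP-D3(BJ)/def2-SVP in the gas phase, in electronic energy, between the minima at the two ends of the path. The separated partners give a -36.2 kcal/mol reaction energy at ωB97M-V/def2-TZVP//B3LYP-D3(BJ)/def2-SVP in the gas phase, in electronic energy, between the separate, relaxed molecules of the two sides. The blind forecast of -31.0 kcal/mol for the reaction energy in electronic energy between the separate, relaxed molecules of the two sides at ωB97M-V/def2-TZVP//B3LYP-D3(BJ)/def2-SVP in the gas phase was 5.2 kcal/mol too high.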